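Which bonds change when these two molecules combine, what stands at the reacting atoms, and how does the calculation place this step within its class? One molecule, `O=C1CC[N+:7](=[CH2:6])[N-:4]1`, is a five-membered ring of a carbonyl carbon, two methylene carbons and the neighbouring nitrogens N7 and N4. N4 carries the negative formal charge and is bonded to the carbonyl carbon. N7 carries the positive formal charge and holds the methylene carbon C6, outside the ring, by a double bond. The other molecule, `CS(=O)(=O)[C:8](C)=[CH2:2]`, has a carbon-carbon double bond between C8 and the methylene end C2, and C8 bears a methylsulfonyl group and a methyl group. The product is `CS(=O)(=O)[C@:8]1(C)[N:4]2C(=O)CC[N:7]2[CH2:6][CH2:2]1`. As drawn, from left to right, this step is a 1,3-dipolar cycloaddition of an azomethine imine to an alkene. Two bonds are new on the product side: C6-C2 joins the two methylene carbons, and N4-C8 joins the ring nitrogen to the carbon bearing the methylsulfonyl group. C6-N7 drops to a single bond, and C2-C8 drops to a single bond. No pair of atoms bonded on the left stands apart on the right. N4 and N7 carry no formal charge in the product. The new five-membered ring runs through C8, N4, N7, C6 and C2, and it shares the nitrogen-nitrogen bond with the old ring. C8 carries four different groups and is drawn with a defined configuration. Each reaction energy is taken between the separate, relaxed molecules of the two sides; the geometries come from B3LYP-D3(BJ)/def2-SVP and stay the same at both levels; all energies are electronic energies in the gas phase. From M06-2X/def2-TZVP to ωB97M-V/def2-TZVP this step's reaction energy goes from -46.4 kcal/mol to -49.5 kcal/mol: a shift of -3.1 kcal/mol. In this class, with 238 steps counted, the shift has a median of -2.9 kcal/mol, eight of ten from -3.4 kcal/mol to -2.3 kcal/mol; this step, one of those counted, lies inside that span. For a further step in this class, the estimate of the reaction energy at ωB97M-V/def2-TZVP is the value at M06-2X/def2-TZVP less 2.9 kcal/mol, give or take 0.6 kcal/mol, as far as that span reaches from the median; what the margin covers is the shift's spread among the counted steps, not the error of either level. For this step the rule yields -46.4 kcal/mol less 2.9 kcal/mol, that is -49.3 kcal/mol; at ωB97M-V/def2-TZVP the calculation gives -49.5 kcal/mol; 0.2 kcal/mol apart, inside the margin.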